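The groups on the reacting atoms can be read straight off the drawing: `FC(F)[C:8]#[N+:3][S-:7].Cc1ccc(S(=O)(=O)[C:6]#[N:9])cc1>>Cc1ccc(S(=O)(=O)[c:6]2[s:7][n:3][c:8](C(F)F)[n:9]2)cc1`. On the left stands `FC(F)[C:8]#[N+:3][S-:7]`, a chain of three reacting atoms, C8, N3 and S7. C8 bears a difluoromethyl group, a carbon with two fluorines and one hydrogen. C8 is triple-bonded to N3, which carries the formal positive charge, and N3 is joined to S7, which carries the formal negative charge and has no other substituent. The second molecule, `Cc1ccc(S(=O)(=O)[C:6]#[N:9])cc1`, holds a cyano unit, C6 triple-bonded to N9. C6 is bonded directly to the sulfur of a sulfonyl group, and that sulfur also bears two oxygens and a para-tolyl ring, a benzene ring with a methyl group opposite the sulfonyl group. N9 is the end atom of the molecule and bears nothing else. One carbon of the reacting pair of triple bonds therefore has a difluoromethyl group on it, and the other has a sulfonyl group.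

As drawn, from left to right, this step is a 1,3-dipolar cycloaddition of a nitrile sulfide to a nitrile.

Two bonds form in this step. C8-N9 is a new bond between the carbon of the nitrile sulfide and the nitrogen of the second molecule. S7-C6 is a new bond between the sulfur end of the nitrile sulfide and the carbon that holds the sulfonyl group. No bond breaks outright. C8-N3 and N9-C6, each drawn as a triple bond on the left, still link the same atoms on the right, where they are bonds of a ring. The product, `Cc1ccc(S(=O)(=O)[c:6]2[n:9][c:8](C(F)F)[n:3][s:7]2)cc1`, holds a five-membered ring of one sulfur, two nitrogens and two carbons, and it carries no formal charges. Going round that ring, the atoms stand in the sequence C6, S7, N3, C8, N9 and back to C6. C8 keeps its difluoromethyl group and C6 keeps its sulfonyl group, with the para-tolyl ring still on the sulfonyl sulfur.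

How far a bond has come means the share that it has made of its change in Wiberg bond order between the path's two ends; energies are electronic, at B3LYP-D3(BJ)/def2-SVP, in the gas phase, counted from the complex of the two partners. The barrier comes to 5.6 kcal/mol, the reaction energy to -55.8 kcal/mol. The saddle point has C8-N9 at 2.30 Å (bond order 0.18) and S7-C6 at 2.50 Å (bond order 0.27). At the saddle point the two forming bonds have come 18% of their way on the mean; its class, 55 steps computed alike, has a median of 20%, with eight of ten from 17% to 22%: this step lies at the lower edge of that span, within a point of its end. Halved at the median of their reaction energies, -51.7 kcal/mol, these steps show a median of 18% at the saddle points of the more downhill half and of 21% in the other half: in this class the bonds have come less far at the saddle points of the more downhill steps; this step is of the more downhill half. Over 154 classes computed alike the classes' saddle points lie at a median of 26% in the most downhill third of the classes, by their median reaction energies (-108.0 kcal/mol to -35.0 kcal/mol), of 39% in the middle third and of 51% in the third at the uphill end (-10.0 kcal/mol to +38.3 kcal/mol); this step's class, at -51.7 kcal/mol, stands in the first third; for related steps textbooks know this direction, the more downhill the earlier the saddle point, as the Hammond postulate. In this step's class the bonds have come within 3 points of the class's median in eight of ten or more of the steps: so much to allow for on a next step of the class; less far the more downhill that next step is.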